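Start with the drawing, and ask which groups sit on the atoms that react: `C/[N+:5]([CH2-:6])=[CH:8]\C#N.CN(C)C(=O)[CH:4]=[CH2:1]>>CN(C)C(=O)[C@H:4]1[CH2:6][N:5](C)[C@H:8](C#N)[CH2:1]1`. As drawn, from left to right, this step is a 1,3-dipolar cycloaddition of an azomethine ylide to an alkene.

What does the ylide carry? Its three-atom stretch runs C6, N5, C8. C6 is a methylene end with two hydrogens and the formal minus charge. N5, in the middle, has the formal plus charge and a methyl group, and it is double-bonded to C8. C8 bears one hydrogen and the cyano group.

And the alkene? Its double bond joins C1 and C4. C1 is a methylene end with two hydrogens. C4 bears one hydrogen and the dimethylamide group, attached through the carbonyl carbon, and you can see the two methyl groups on the amide nitrogen.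

Which bonds change? Two bonds form, both between carbons. C8-C1 is a new bond from the cyano-bearing end of the ylide to the methylene end of the alkene. C6-C4 is a new bond from the methylene end of the ylide to the amide-bearing carbon of the alkene. C1-C4 drops to a single bond, and so does N5-C8. Notice how the pairing runs: each methylene end meets a substituted carbon, and you find C1 standing between C8 and C4.

What is new in the product? It has a five-membered ring of N5 and four carbons, with no formal charges left. N5 bears its methyl group, C8 the cyano group and C4 the dimethylamide group, and C8 and C4 are now stereocentres. The transition state of this step is exo, with the amide carbonyl group s-cis to the reacting C1-C4 double bond.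

Gas phase, electronic energies, barriers from the complex of the two partners; the geometries come from B3LYP-D3(BJ)/def2-SVP. Counted from the separated molecules this step's barrier at B3LYP/def2-SVP is 0.7 kcal/mol: the two first bind to a complex 2.6 kcal/mol below them, and it is from that complex that the climb to the saddle point starts; so the barriers here count from it. Keep basis-set superposition in mind: with a double-zeta basis, partners that sit close use each other's basis functions, so the complex and the saddle point both come out a few kcal/mol too low relative to the separated molecules. This step's barrier is 3.3 kcal/mol at B3LYP/def2-SVP and 1.7 kcal/mol at B3LYP-D3(BJ)/def2-SVP: it moves by -1.6 kcal/mol. Over 308 steps of the class, computed alike, that change has a median of -2.1 kcal/mol; its middle eight tenths run from -3.2 kcal/mol to -1.3 kcal/mol: this step lies inside that span. What to allow for on a next step of this class computed alike: 1.1 kcal/mol around the barrier at B3LYP/def2-SVP with the class's median added, as in eight of ten or more of these steps. On this step itself 3.3 kcal/mol with the median added gives 1.2 kcal/mol, 0.5 kcal/mol from the 1.7 kcal/mol at B3LYP-D3(BJ)/def2-SVP: within that allowance; without the median added the miss is 1.6 kcal/mol; this step is one of the 308 steps counted.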